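`C1CC1[C@H:1]1[N:4]=[CH:7][CH2:5]1`

A cyclopropyl group sits on C1, which also bears one hydrogen and is bonded to N4 and C5. N4 carries a double bond to C7, and C7 is joined to the methylene carbon C5. The azetine ring of the reactant has four members. The step as drawn is `C1CC1[C@H:1]1[N:4]=[CH:7][CH2:5]1>>C1CC1/[CH:1]=[N:4]/[CH:7]=[CH2:5]`.

The step drawn here, read from left to right, is a four-electron ring opening of a 1-azetine.

Which bonds change? C5-C1 breaks, C5-C7 rises to a double bond, N4-C1 rises to a double bond, and C7-N4 drops to a single bond.

How high should the climb be? The forecaster reasoned that stretching C5-C1 would set the barrier. Nitrogen in place of a ring carbon should put the barrier somewhat below that of the all-carbon analogue. The cyclopropyl group should also help as C1 became trigonal.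

What should the reaction release? The forecaster reasoned that opening the ring would release energy while the lost single bond would cost some. Conjugation with the cyclopropyl and vinyl groups should add a further gain. The forecaster expected a net result clearly downhill but not dramatically so.

What does the calculation find for the climb? What follows is electronic energy at ωB97M-V/def2-TZVP on geometries from B3LYP-D3(BJ)/def2-SVP in the gas phase wherever nothing else is named, with each barrier counted from the reactant at its lowest located minimum. The saddle point comes out with a 32.5 kcal/mol barrier in electronic energy above the reactant at its lowest located minimum at ωB97M-V/def2-TZVP//B3LYP-D3(BJ)/def2-SVP in the gas phase. The blind forecast of 30.0 kcal/mol for the barrier in electronic energy above the reactant at its lowest located minimum at ωB97M-V/def2-TZVP//B3LYP-D3(BJ)/def2-SVP in the gas phase came out 2.5 kcal/mol too low.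

What do the vibrations change? The first entry is a 30.7 kcal/mol barrier in electronic energy with zero-point energy above the reactant at its lowest located minimum at ωB97M-V/def2-TZVP//B3LYP-D3(BJ)/def2-SVP in the gas phase. Going from electronic energy to electronic energy with zero-point energy at B3LYP-D3(BJ)/def2-SVP in the gas phase lowers the barrier, counted from the reactant at its lowest located minimum, by 1.7 kcal/mol. Next stands a 30.8 kcal/mol barrier in enthalpy above the reactant at its lowest located minimum at ωB97M-V/def2-TZVP//B3LYP-D3(BJ)/def2-SVP in the gas phase. After that comes a 30.5 kcal/mol barrier in free energy (harmonic, 1 atm) above the reactant at its lowest located minimum at ωB97M-V/def2-TZVP//B3LYP-D3(BJ)/def2-SVP in the gas phase. Going from electronic energy to free energy (harmonic, 1 atm) at B3LYP-D3(BJ)/def2-SVP in the gas phase lowers the barrier, counted from the reactant at its lowest located minimum, by 2.0 kcal/mol.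

What do soft vibrations do to the count? The treatment of low modes after Grimme places each vibration's entropy between that of a harmonic oscillator and that of a free rotor, closer to the rotor the softer the vibration, and leaves zero-point energy and enthalpy harmonic. The calculation then arrives at a 30.6 kcal/mol barrier in free energy (low modes after Grimme, 1 atm) above the reactant at its lowest located minimum at ωB97M-V/def2-TZVP//B3LYP-D3(BJ)/def2-SVP in the gas phase.

And the standard state? The harmonic route comes to a 30.5 kcal/mol barrier in free energy (harmonic, 1 M) above the reactant at its lowest located minimum at ωB97M-V/def2-TZVP//B3LYP-D3(BJ)/def2-SVP in the gas phase. The route with softened modes comes to a 30.6 kcal/mol barrier in free energy (low modes after Grimme, 1 M) above the reactant at its lowest located minimum at ωB97M-V/def2-TZVP//B3LYP-D3(BJ)/def2-SVP in the gas phase.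

From where else can the climb be counted? The minimum at the reactant end of the path is a starting point of its own. From there the saddle point stands at a 31.9 kcal/mol barrier in electronic energy above the minimum at the reactant end of the path at ωB97M-V/def2-TZVP//B3LYP-D3(BJ)/def2-SVP in the gas phase.

Where does the step lead? It ends at the open chain `C=C/N=C/C1CC1`. The calculation has a -6.7 kcal/mol reaction energy in electronic energy between the minima at the two ends of the path at ωB97M-V/def2-TZVP//B3LYP-D3(BJ)/def2-SVP in the gas phase. Beside it stands a -11.2 kcal/mol reaction energy in electronic energy between the minima at the two ends of the path at B3LYP-D3(BJ)/def2-SVP in the gas phase. Next comes a -7.3 kcal/mol reaction energy in electronic energy between the separate, relaxed molecules of the two sides at ωB97M-V/def2-TZVP//B3LYP-D3(BJ)/def2-SVP in the gas phase. The blind forecast of -13.0 kcal/mol for the reaction energy in electronic energy between the separate, relaxed molecules of the two sides at ωB97M-V/def2-TZVP//B3LYP-D3(BJ)/def2-SVP in the gas phase came out 5.7 kcal/mol too low.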